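What could the forecaster see, and what not? It had the two reactants, `C[N:8](N)[CH3:2]` and `N/[CH:3]=[CH:4]\N`, the product `C[N:8](N)[CH:4](N)[CH:3](N)[CH3:2]`, and the list of bonds that change. It saw no number of the calculation.

What do the drawn structures say? C2 is a methyl carbon on the nitrogen N8, which also bears a second methyl group and an amino group. C3 and C4 are the two carbons of the double bond, each with an amino group. Between reactants and product, C2-N8 breaks, C2-C3 forms and N8-C4 forms. The carbon-carbon double bond of the reactant is drawn single in the product. The four reacting atoms make a ring of four at the saddle point.

How high did the forecaster think the barrier would be? The forecaster pictured the methyl carbon as caught between its old partner and its new one. It reasoned that a saturated carbon should bridge poorly, and that the orbitals of a four-atom array of this kind should overlap badly. The barrier was therefore expected to be very high. The forecaster thought that the amino groups on the double bond and the groups on the nitrogen would bring the cost down only slightly, since it judged the methyl transfer itself to be the main expense.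

Where did it put the transition state? The forecaster argued that the exchange of bonds should release a moderate amount of energy. With that and a high barrier, it expected a central transition state. The forming carbon-carbon bond and the breaking carbon-nitrogen bond were expected to be of similar length there, with the forming one expected to be slightly the longer.

What does the saddle point look like? The calculation gives C2-C3 at 2.41 Å and N8-C4 at 1.66 Å and C2-N8 at 1.99 Å at the transition state. A word on terms: by bond order is meant the Wiberg bond order in the IAO basis, by charge the IAO charge, at B3LYP-D3(BJ)/def2-SVP on the data set's geometries. On these terms the calculation gives a bond order of 0.42 for C2-C3 at the transition state, a bond order of 0.70 for N8-C4 and a bond order of 0.47 for C2-N8. For the former double bond it gives a bond order of 1.11 for C4-C3. On the two forming bonds: at the transition state, C2-C3 is less advanced than N8-C4. Over the ring as a whole, the three forming and breaking bonds have made 56% of their change in bond order on average at the transition state.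

How are the energies counted? The convention is this: unless something else is named, an energy here is an electronic energy at B3LYP-D3/TZVP in the gas phase, and a barrier is counted from the separate reactants, each as the data set optimised it on its own. The saddle point and the energies, at B3LYP-D3/TZVP, come from the RGD1 data set, which assigned the saddle point to this reaction with a trained classifier and reports no path followed from it at a DFT level; ours, on the data set's geometries, are the bond orders and charges, at B3LYP-D3(BJ)/def2-SVP.

How high is the barrier? The calculation gives a barrier of 78.2 kcal/mol in electronic energy at B3LYP-D3/TZVP in the gas phase (above the separate reactants, each as the data set optimised it on its own). For the step as a whole it gives a reaction energy of -18.2 kcal/mol in electronic energy at B3LYP-D3/TZVP in the gas phase (between the molecules of the two sides, each as the data set optimised it on its own). For the way back it gives a reverse barrier in electronic energy at B3LYP-D3/TZVP in the gas phase (above the product as the data set optimised it on its own) that comes to 96.4 kcal/mol.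

What became of each item? On the barrier: the blind forecast of 58.0 kcal/mol for the barrier in electronic energy at B3LYP-D3/TZVP in the gas phase (above the separate reactants, each as the data set optimised it on its own) lies 20.2 kcal/mol under the calculated value. On the position of the saddle point: the blind forecast that the transition state would be central holds: the saddle point is central. On the forming carbon-carbon bond: the blind forecast of 2.15 Å for C2-C3 at the transition state is 0.26 Å shorter than the calculated value. On the breaking carbon-nitrogen bond: the forecast of 2.05 Å for C2-N8 is 0.06 Å longer than the calculated value and counts as a hit.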